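This case is best read from the structures as drawn. In the reactant `C[SiH2:2][CH2:9]/[CH:5]=[CH:7]/c1ccc(C#N)cc1`, the silicon atom Si2 carries a methyl group and two hydrogens, and it is bonded to the methylene carbon C9. C9 is joined to C5, and C5 is double-bonded to C7. C7 carries one hydrogen and a benzene ring, and that ring bears a cyano group para to C7.

The reaction as drawn is `C[SiH2:2][CH2:9]/[CH:5]=[CH:7]/c1ccc(C#N)cc1>>C[SiH2:2][C@H:7](c1ccc(C#N)cc1)[CH:5]=[CH2:9]`.

As drawn, from left to right, this step is a 1,3-silyl shift of an allylsilane.

On the product side, Si2 sits on C7, which also carries the cyanophenyl ring and one hydrogen. C5 and C9 now make up a vinyl group on C7, with C9 as its methylene end. C7 is a stereocentre as drawn.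

The drawing therefore names the changes. The new bond Si2-C7 forms and Si2-C9 breaks. C9-C5 rises to a double bond, and C5-C7 drops to a single bond. Silicon thus passes from one end of the three-carbon unit to the other. The drawing leaves two matters open: the place of the transition state on the path, and the order in which the two bonds at silicon change.

Throughout this discussion, bond orders are Wiberg bond orders in the IAO basis. For the energies, the level is B3LYP-D3(BJ)/def2-SVP in the gas phase and the energies are given in electronic energy, unless something else is named; a barrier is counted from the minimum at the reactant end of the path.

The atoms to watch are Si2, C7 and C9. At 3% of the stretch of the path in which the bonds change the electronic energy at B3LYP-D3(BJ)/def2-SVP in the gas phase is 22.5 kcal/mol above the minimum at the reactant end of the path, with Si2-C7 at 2.80 Å (bond order 0.04), Si2-C9 at 1.96 Å (0.78).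

Where does the transition state lie? The transition state lies at 54% of the stretch of the path in which the bonds change. The calculation gives this transition state a barrier of 47.6 kcal/mol in electronic energy above the minimum at the reactant end of the path at B3LYP-D3(BJ)/def2-SVP in the gas phase. Beside it stands a barrier of 47.5 kcal/mol in electronic energy above the minimum at the reactant end of the path at ωB97M-V/def2-TZVP//B3LYP-D3(BJ)/def2-SVP in the gas phase.

Which of the two bonds at Si2 has come further at that saddle point? At the transition state, Si2-C9 is further along than Si2-C7.

Do Si2-C7 and Si2-C9 change together or one after the other? Along the path Si2-C7 lags behind Si2-C9. Along the path the bonds change in one stage.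

At what place in the stretch does each bond reach the midpoint of its change? Si2-C9 is half changed at 34% of the stretch of the path in which the bonds change, and Si2-C7 is half changed at 69% of that stretch.

The account returns to Si2, now with C7 as its partner in the new bond and C9 as the atom it is leaving. At 75% of the stretch of the path in which the bonds change the electronic energy at B3LYP-D3(BJ)/def2-SVP in the gas phase is 41.7 kcal/mol above the minimum at the reactant end of the path, with Si2-C7 at 2.15 Å (bond order 0.51), Si2-C9 at 2.68 Å (0.06). At 75% of that stretch the path is not yet at its end: the energy there lies 35.2 kcal/mol above the minimum at the product end of the path. The computed step has a reaction energy of 6.5 kcal/mol in electronic energy between the minima at the two ends of the path at B3LYP-D3(BJ)/def2-SVP in the gas phase.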